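`C[N+:9](C)([CH2:2][C:5](OC(F)(F)F)=[CH2:7])[O-:4]`

A: N9 carries two methyl groups, the oxide oxygen O4 and the methylene carbon C2. Next door, C5 bears a trifluoromethoxy group and a double bond to the methylene end C7. N9 has a formal positive charge and O4 a formal negative one. The step as drawn is `C[N+:9](C)([CH2:2][C:5](OC(F)(F)F)=[CH2:7])[O-:4]>>C[N:9](C)[O:4][CH2:7][C:5](OC(F)(F)F)=[CH2:2]`.

B: Which bonds change?

A: C7-O4 forms and C2-N9 breaks, while C5-C2 rises to a double bond and C7-C5 drops to a single bond. The step drawn here, read from left to right, is a [2,3]-Meisenheimer rearrangement of an allylic amine oxide.

B: What would the structures lead one to expect?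

A: The forecaster reasoned that the two methyl groups on N9 should not hinder the approach of O4. The forecaster argued that the trifluoromethoxy group should draw density from the pi system and leave C7 more electrophilic toward that oxygen. The forecaster concluded that the barrier should carry no added penalty from these groups.

B: And the energy of the whole step?

A: The forecaster thought that the charge-separated reactant should be especially disfavoured in the gas phase. The forecaster argued that a neutral product with a carbon-oxygen bond in place of a weaker carbon-nitrogen bond should lie downhill.

B: So how high is the climb?

A: Fix the terms first: the setting, unless another is named: electronic energy, ωB97M-V/def2-TZVP//B3LYP-D3(BJ)/def2-SVP, the gas phase, with a barrier measured from the reactant at its lowest located minimum. The calculation finds a barrier that comes to 20.9 kcal/mol above the reactant at its lowest located minimum, in electronic energy at ωB97M-V/def2-TZVP//B3LYP-D3(BJ)/def2-SVP in the gas phase. The blind forecast of 21.0 kcal/mol for the barrier in electronic energy above the reactant at its lowest located minimum at ωB97M-V/def2-TZVP//B3LYP-D3(BJ)/def2-SVP in the gas phase lies 0.1 kcal/mol over the calculated value and counts as a hit.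

B: Does the count depend on its starting point?

A: Along the path itself, the count yields a barrier that comes to 20.7 kcal/mol above the minimum at the reactant end of the path, in electronic energy at ωB97M-V/def2-TZVP//B3LYP-D3(BJ)/def2-SVP in the gas phase.

B: And the same structures at other levels?

A: With the saddle point and the minima on both sides kept as optimised at B3LYP-D3(BJ)/def2-SVP, the barrier in electronic energy above the reactant at its lowest located minimum in the gas phase comes to 10.9 kcal/mol at B3LYP-D3(BJ)/def2-SVP, 21.0 kcal/mol at M06-2X/6-31G(d), 13.5 kcal/mol at PBE0-D3(BJ)/def2-SVP, 16.5 kcal/mol at ωB97X-D/def2-SVP and 20.9 kcal/mol at ωB97M-V/def2-TZVP.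

B: Set against the geometry's own level, what is the shift for each?

A: From B3LYP-D3(BJ)/def2-SVP to PBE0-D3(BJ)/def2-SVP//B3LYP-D3(BJ)/def2-SVP the barrier, counted from the reactant at its lowest located minimum, rises by 2.6 kcal/mol; both barriers are in electronic energy in the gas phase.

B: The next functional?

A: From B3LYP-D3(BJ)/def2-SVP to ωB97X-D/def2-SVP//B3LYP-D3(BJ)/def2-SVP the barrier, counted from the reactant at its lowest located minimum, rises by 5.6 kcal/mol; both barriers are in electronic energy in the gas phase.

B: And the remaining one?

A: From B3LYP-D3(BJ)/def2-SVP to M06-2X/6-31G(d)//B3LYP-D3(BJ)/def2-SVP the barrier, counted from the reactant at its lowest located minimum, rises by 10.1 kcal/mol; both barriers are in electronic energy in the gas phase.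

B: Where does the step lead?

A: On the energy of the whole step, the blind forecast of -33.0 kcal/mol for the reaction energy in electronic energy between the reactant and the product, each at its lowest located minimum at ωB97M-V/def2-TZVP//B3LYP-D3(BJ)/def2-SVP in the gas phase lies 19.2 kcal/mol under the calculated value. The path shows a reaction energy that comes to -14.1 kcal/mol between the minima at the two ends of the path, in electronic energy at ωB97M-V/def2-TZVP//B3LYP-D3(BJ)/def2-SVP in the gas phase. The step carries a reaction energy that comes to -13.8 kcal/mol between the reactant and the product, each at its lowest located minimum, in electronic energy at ωB97M-V/def2-TZVP//B3LYP-D3(BJ)/def2-SVP in the gas phase. The geometry's own level returns a reaction energy that comes to -17.9 kcal/mol between the minima at the two ends of the path, in electronic energy at B3LYP-D3(BJ)/def2-SVP in the gas phase.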